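`O=[N+]([O-])c1ccc([C:8]#[N+:5][O-:4])cc1.CS[CH:6]=[CH2:2]>>CS[C@@H:6]1[O:4][N:5]=[C:8](c2ccc([N+](=O)[O-])cc2)[CH2:2]1`

`[CH:8]#[N+:5][O-:4].CS[CH:6]=[CH2:2]>>CS[C@H:6]1[O:4][N:5]=[CH:8][CH2:2]1`

As drawn, from left to right, either reaction is a 1,3-dipolar cycloaddition of a nitrile oxide to an alkene.

The two structures differ at one place: the group on C8. In the 4-nitrophenyl member that group is a benzene ring bonded to C8 through one ring carbon, with a nitro group on the ring position opposite that carbon; in the hydrogen member C8 bears a hydrogen atom. Each nitrile oxide is an unbranched chain of C8, N5 and O4, drawn with a triple bond between C8 and N5, a positive charge on N5 and a negative charge on O4. The alkene partner is the same in both reactions: methyl vinyl sulfide, in which the C2-C6 double bond has a methylene end at C2, while C6 bears a hydrogen atom and the sulfur of a methylthio group.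

Two bonds form: C8-C2 joins the nitrile oxide carbon to the methylene end, and O4-C6 joins the oxygen to the sulfur-bearing carbon. As drawn, none breaks. C2-C6 drops to a single bond, and C8-N5 stands in the products as a double bond. The changed group thus sits directly on C8, an atom of the new bond C8-C2, and in the 4-nitrophenyl member the ring separates the nitro group from C8. Each product is an isoxazoline, a ring of the five atoms O4, N5, C8, C2 and C6, with the methylthio group on C6 and the varied group on C8.

Each structure is the one optimised at B3LYP-D3(BJ)/def2-SVP, whatever the level of its energy; no lower barrier is named where the two lie within 1.0 kcal/mol; the numbers compared are electronic energies in the gas phase; the zero of both barriers is the separated molecules.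

At B3LYP-D3(BJ)/def2-SVP, the 4-nitrophenyl member has a barrier of 4.5 kcal/mol and the hydrogen member one of 6.6 kcal/mol: the two lie 2.1 kcal/mol apart, and the 4-nitrophenyl member has the lower barrier.

The 4-nitrophenyl member's barrier stands at 10.3 kcal/mol and the hydrogen member's at 12.1 kcal/mol at ωB97M-V/def2-TZVP; the 4-nitrophenyl member's is the lower by 1.8 kcal/mol.

From B3LYP-D3(BJ)/def2-SVP to ωB97M-V/def2-TZVP the 4-nitrophenyl member's barrier moves by +5.8 kcal/mol and the hydrogen member's by +5.5 kcal/mol: the gap (the hydrogen member's barrier less the 4-nitrophenyl member's) goes from +2.1 kcal/mol to +1.8 kcal/mol and so moves by 0.3 kcal/mol.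

Across 781 counted pairs of 884 reactions in this class, by size, the median move is 4.8 kcal/mol for a barrier and 0.3 kcal/mol for a gap, and eight gaps of ten move by 0.6 kcal/mol or less; counted over the 445 pairs whose gap is called at B3LYP-D3(BJ)/def2-SVP: the same order at ωB97M-V/def2-TZVP in 409, the other order in none, too close to call in 36; this pair is one of those counted.

As for a further pair of this class, the estimate of the gap at ωB97M-V/def2-TZVP is the gap at B3LYP-D3(BJ)/def2-SVP, to within 0.6 kcal/mol in eight cases of ten; against a gap's 0.3 kcal/mol, a barrier's own median move is 4.8 kcal/mol: twice as much or more; what is counted is what the change of level does to a pair's gap, not the error of either level.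

Here the gap moves by 0.3 kcal/mol, which is within the allowance of 0.6 kcal/mol; and the order stands: the lower barrier is the 4-nitrophenyl member's at B3LYP-D3(BJ)/def2-SVP and at ωB97M-V/def2-TZVP.

How often such an estimate holds was counted on some computed cases of the class; for further cases it may hold less often.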